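Which groups sit at the reacting atoms of `COC(=O)[N:7]=[N+:5]=[N-:3].NC(=O)[CH:4]=[CH2:2]>>COC(=O)[N:7]1[N:5]=[N:3][CH2:2][C@@H:4]1C(N)=O`? N7, the azide nitrogen that carries a substituent, bears a methoxycarbonyl group, and the middle nitrogen N5 next to it has a formal positive charge. N3 is the bare terminal nitrogen with a formal negative charge. On the alkene, C4 bears a carboxamide group and one hydrogen, and C2 is the unsubstituted methylene end.

The step drawn here, read from left to right, is a 1,3-dipolar cycloaddition of an azide to an alkene.

Which molecules stand on each side? The left side holds two: methyl azidoformate and acrylamide. The right side holds one, `COC(=O)[N:7]1[N:5]=[N:3][CH2:2][C@@H:4]1C(N)=O`, a ring of five atoms in the order N7, N5, N3, C2, C4, with no formal charges.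

Which bonds change as drawn? Two bonds form, N7-C4 and N3-C2. N7-N5 drops to a single bond, and C4-C2 drops to a single bond. No atom leaves, and no bond between two atoms is gone altogether.

What is new at C4? It has four different neighbours on the product side: N7, C2, the carboxamide carbon and hydrogen. The product is drawn as a single stereoisomer.

One set of geometries, optimised at B3LYP-D3(BJ)/def2-SVP, serves both levels; all energies are electronic energies in the gas phase; a reaction energy is the difference between the separate, relaxed molecules of the two sides.

The reaction energy of this step is -33.3 kcal/mol at B3LYP-D3(BJ)/def2-SVP, -33.7 kcal/mol at ωB97M-V/def2-TZVP: the reaction energy shifts by -0.4 kcal/mol.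

Within the class, over 636 counted steps, shifts run from -3.9 kcal/mol to -1.6 kcal/mol in eight cases of ten, with a median of -2.8 kcal/mol; this step is among those counted and lies over that span.

For a further step of this class, take 2.8 kcal/mol off its reaction energy at B3LYP-D3(BJ)/def2-SVP to estimate the one at ωB97M-V/def2-TZVP, usually to within 1.2 kcal/mol, as far as that span reaches from the median; what the margin covers is the shift's spread among the counted steps, not the error of either level.

For this step the rule yields -33.3 kcal/mol less 2.8 kcal/mol, that is -36.1 kcal/mol; the value computed at ωB97M-V/def2-TZVP is -33.7 kcal/mol, a gap of 2.4 kcal/mol, outside the margin.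

How often such an estimate holds was counted on some computed cases of the class; for further cases it may hold less often.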